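How high is the barrier of `N/[CH:7]=[N:9]/[C:3](O)=[CH2:2]>>N[CH:7]1[N:9]=[C:3](O)[CH2:2]1` at two levels of theory, where does it stand in its class, and what is to be allowed for on a next step? In the reactant an amino group sits on C7 and a hydroxyl group on C3, C7 carries one hydrogen, and C2 is a methylene end. The class of this step gathers steps that start from one molecule, drawn from a public data set and recomputed alike, in each of which, as here, a carbon-carbon bond forms, a carbon-nitrogen single bond becomes a double bond, a carbon-carbon double bond becomes a single bond and a carbon-nitrogen double bond becomes a single bond. The sorting looks at the changing bonds and at which of them share an atom, at nothing beyond in the molecule; the members hold up to 10 non-hydrogen atoms. The reactant is an open chain of four atoms, C2, C3, N9 and C7, whose two double bonds, C3-C2 and C7-N9, are joined through the single bond C3-N9. C7 and C2 stand at the two ends of the chain, and the new connection lies between them: C7-C2 forms. C3-C2 drops to a single bond, C3-N9 rises to a double bond and C7-N9 drops to a single bond. At the saddle point the reacting atoms form a ring of four atoms. The product is a four-membered ring in which C7 now bears the amino group, one hydrogen, N9 and C2, and C3 bears the hydroxyl group with its double bond to N9. Both barriers are electronic energies in the gas phase, counted from the minimum at the reactant end of the path, on geometries from B3LYP-D3(BJ)/def2-SVP. At B3LYP-D3(BJ)/def2-SVP this step's barrier is 33.1 kcal/mol, at ωB97M-V/def2-TZVP 31.6 kcal/mol: a move by -1.5 kcal/mol. For that change the class's median is -0.8 kcal/mol over 289 steps computed alike; eight of ten lie between -3.4 kcal/mol and +0.7 kcal/mol; this step lies inside that span. The class moves by -0.8 kcal/mol in the median, by less than its allowance; on a single step the median may help or not; the barrier at ωB97M-V/def2-TZVP of a next step computed alike is estimated by its barrier at B3LYP-D3(BJ)/def2-SVP with the class's median added, give or take 2.6 kcal/mol: in the class itself that held for eight of ten or more of the steps. On this step itself the barrier at B3LYP-D3(BJ)/def2-SVP lies 1.5 kcal/mol from the one at ωB97M-V/def2-TZVP; the median added brings it to 32.3 kcal/mol, 0.7 kcal/mol away: within the allowance. This step belongs to the 289 steps counted.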